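`C[C:8]([O:9][C@@H:6](C1OCCO1)[CH:1]=[CH2:4])=[CH2:5]>>C[C:8](=[O:9])[CH2:5][CH2:4]/[CH:1]=[CH:6]/C1OCCO1`

`C[C:8]([O:9][C@H:6](c1ccco1)[CH:1]=[CH2:4])=[CH2:5]>>C[C:8](=[O:9])[CH2:5][CH2:4]/[CH:1]=[CH:6]/c1ccco1`

The pair shown is made of two reactions of a single class: from left to right as drawn, a Claisen-type [3,3]-sigmatropic rearrangement of an allyl vinyl or allyl aryl ether, sulfide or amine each time.

The 1,3-dioxolan-2-yl member and the 2-furyl member share the same reacting atoms: C5, C8, O9, C6, C1 and C4. On the left-hand side of each reaction stands an ether in which O9 joins C8 to C6. C8 carries a methyl group and a double bond to the methylene end C5, and C6 carries a vinyl unit, C1 double-bonded to C4. On the right-hand side of each stands a methyl ketone with a chain that ends in a trans alkene. The new bond is C5-C4, and O9-C6 is lost. C8-O9 rises to a double bond, and so does C6-C1. C5-C8 drops to a single bond, and so does C1-C4. The one group changed is the one on C6. In the 1,3-dioxolan-2-yl member it is a saturated ring of five atoms with two oxygens, joined through the carbon between them. In the 2-furyl member it is a furan ring, joined through a carbon next to its oxygen. On the left-hand side the group sits on C6, an atom whose bonds change, bonded to O9 and C1. On the right-hand side it sits on the same atom, now one end of the alkene.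

The reaction energies compared are electronic ones, from the single level B3LYP-D3(BJ)/def2-SVP; which member has the lower, that is the more negative, reaction energy is said only for differences above 1.0 kcal/mol; one definition serves both members: right-hand side less left-hand side, taken between the reactant and the product, each at its lowest located minimum; in the solvent model no structure is relaxed again: reactants and products stand as optimised in the gas phase.

Taken in the gas phase, the reaction energy is -19.3 kcal/mol in the 1,3-dioxolan-2-yl member's case and -27.4 kcal/mol in the 2-furyl member's, so that the 2-furyl member lies 8.1 kcal/mol lower.

The 1,3-dioxolan-2-yl member's reaction energy in a conductor-like polarizable continuum model of acetonitrile amounts to -21.9 kcal/mol, the 2-furyl member's to -29.5 kcal/mol; the two differ by 7.6 kcal/mol, with the 2-furyl member the lower.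

The 2-furyl member's reaction energy less the 1,3-dioxolan-2-yl member's equals the energy of an exchange on paper, in which the 2-furyl member's reaction runs forwards and the 1,3-dioxolan-2-yl member's backwards.

On going from the gas phase to the conductor-like model of acetonitrile the reaction energy of the 1,3-dioxolan-2-yl member shifts by -2.6 kcal/mol, the one of the 2-furyl member by -2.1 kcal/mol; the difference reads -8.1 kcal/mol in the gas phase and -7.6 kcal/mol in the conductor-like model of acetonitrile and so changes by 0.5 kcal/mol.

For 1,477 pairs from 1,515 reactions of the class, the median shift of a reaction energy is 1.1 kcal/mol in size, the median change of a difference 0.5 kcal/mol; eight in ten differences change by 1.1 kcal/mol or less; a lower member can be named in the gas phase in 1,083 pairs: in the conductor-like model of acetonitrile the same member is lower in 952, the other in none, and the call is too close in 131; that count includes this pair.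

Given a further pair from this class, the difference in the conductor-like model of acetonitrile can be put equal to the one in the gas phase, a rule that is off by 1.1 kcal/mol or less eight times out of ten; the ranking is kept in 952 of 1,083 ranked pairs; single reaction energies are shifted at least twice as much, 1.1 kcal/mol against 0.5 kcal/mol in the median; agreement between the two settings is counted; the accuracy of the continuum model is a separate matter.

In this pair the difference changes by 0.5 kcal/mol, within the rule's 1.1 kcal/mol; and the 2-furyl member keeps the lower reaction energy from the gas phase to the conductor-like model of acetonitrile.

How often such an estimate holds was counted on some computed cases of the class; for further cases it may hold less often.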